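I start where I always start, with the drawing: `COCc1ccc[n:2]c1.C[CH2:5][Cl:1]>>COCc1ccc[n+:2]([CH2:5]C)c1.[Cl-:1]`. The left-hand molecule has a six-membered ring with a methoxymethyl group on it. The ring nitrogen, N2, carries no group of its own, and one ring carbon stands between it and the carbon that bears the methoxymethyl group. In the partner, C5 is a methylene carbon with a methyl group on one side and Cl1 on the other. On the right, N2 carries the ethyl group and a formal positive charge, and Cl1 stands alone as chloride. So N2-C5 forms and C5-Cl1 breaks, in the same step.

The step drawn here, read from left to right, is a Menshutkin-type alkylation of an azine at nitrogen by an alkyl halide.

When I plan a reaction I want a height for a step like this. How high is the saddle point between these two ends? Does that height depend on the kind of energy I read? How far apart do the quoted figures lie?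

Let me fix the terms before any figure appears. Energies are given in electronic energy at ωB97M-V/def2-TZVP//B3LYP-D3(BJ)/ma-def2-SVP (with p functions on hydrogen) in a conductor-like polarizable continuum model of acetonitrile, unless something else is named, and a barrier is counted from the separated molecules; the geometries were optimised in that medium too. For this step the calculation finds a barrier of 20.3 kcal/mol in electronic energy above the separated molecules at ωB97M-V/def2-TZVP//B3LYP-D3(BJ)/ma-def2-SVP (with p functions on hydrogen) in a conductor-like polarizable continuum model of acetonitrile. That is my starting point, and every figure on the ladder below belongs to the same saddle point of the same two molecules.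

The next rung is a barrier of 20.3 kcal/mol in electronic energy with zero-point energy above the separated molecules at ωB97M-V/def2-TZVP//B3LYP-D3(BJ)/ma-def2-SVP (with p functions on hydrogen) in a conductor-like polarizable continuum model of acetonitrile. Then comes a barrier of 20.7 kcal/mol in enthalpy above the separated molecules at ωB97M-V/def2-TZVP//B3LYP-D3(BJ)/ma-def2-SVP (with p functions on hydrogen) in a conductor-like polarizable continuum model of acetonitrile. Going from electronic energy to enthalpy at B3LYP-D3(BJ)/ma-def2-SVP (with p functions on hydrogen) in a conductor-like polarizable continuum model of acetonitrile moves the barrier, counted from the separated molecules, by 0.4 kcal/mol, which counts as about the same.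

Free energy comes in several versions, and I take them in turn. The harmonic version carries a barrier of 29.9 kcal/mol in free energy (harmonic, 1 atm) above the separated molecules at ωB97M-V/def2-TZVP//B3LYP-D3(BJ)/ma-def2-SVP (with p functions on hydrogen) in a conductor-like polarizable continuum model of acetonitrile. Going from electronic energy to free energy (harmonic, 1 atm) at B3LYP-D3(BJ)/ma-def2-SVP (with p functions on hydrogen) in a conductor-like polarizable continuum model of acetonitrile raises the barrier, counted from the separated molecules, by 9.6 kcal/mol.

Changing how the low modes are treated gives a barrier of 31.7 kcal/mol in free energy (low modes after Grimme, 1 atm) above the separated molecules at ωB97M-V/def2-TZVP//B3LYP-D3(BJ)/ma-def2-SVP (with p functions on hydrogen) in a conductor-like polarizable continuum model of acetonitrile. Going from electronic energy to free energy (low modes after Grimme, 1 atm) at B3LYP-D3(BJ)/ma-def2-SVP (with p functions on hydrogen) in a conductor-like polarizable continuum model of acetonitrile raises the barrier, counted from the separated molecules, by 11.4 kcal/mol.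

One choice remains. For a dissolved species, the standard state of a free energy is the reference concentration or pressure at which every species is counted. Switching the standard state gives a barrier of 28.0 kcal/mol in free energy (harmonic, 1 M) above the separated molecules at ωB97M-V/def2-TZVP//B3LYP-D3(BJ)/ma-def2-SVP (with p functions on hydrogen) in a conductor-like polarizable continuum model of acetonitrile. The same switch on the low-mode version leaves a barrier of 29.8 kcal/mol in free energy (low modes after Grimme, 1 M) above the separated molecules at ωB97M-V/def2-TZVP//B3LYP-D3(BJ)/ma-def2-SVP (with p functions on hydrogen) in a conductor-like polarizable continuum model of acetonitrile.

Where does the step lead? The path closes with a -23.4 kcal/mol reaction energy in electronic energy between the minima at the two ends of the path at B3LYP-D3(BJ)/ma-def2-SVP (with p functions on hydrogen) in a conductor-like polarizable continuum model of acetonitrile. The step also carries a -15.8 kcal/mol reaction energy in electronic energy between the minima at the two ends of the path at ωB97M-V/def2-TZVP//B3LYP-D3(BJ)/ma-def2-SVP (with p functions on hydrogen) in a conductor-like polarizable continuum model of acetonitrile.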